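A: Both reactants, `O=[C:9]1[CH:8]=[C:7](c2ccccc2)[C@@H:1]1C1OCCO1` and `O=[C:9]1[CH:8]=[C:7](c2ccccc2)[C@H:1]1c1cccnc1`, carry a four-membered ring with a carbonyl group and a phenyl group. C7 bears the phenyl group, C9 bears the carbonyl oxygen, and C8 and C7 share the ring double bond. C1 bears the group that varies: 1,3-dioxolan-2-yl in one member, 3-pyridyl in the other.

B: Is that group on a reacting atom?

A: Directly on one. C9-C1 breaks, C9-C8 rises to a double bond, C8-C7 drops to a single bond and C7-C1 rises to a double bond, so the ring opens to a ketene.

B: What would one expect from the structures alone?

A: The forecaster reasoned that C1 would flatten as its bond to C9 stretched. It reasoned that the 3-pyridyl ring would overlap with the emerging p orbital on C1 and would delocalize what built up there. The forecaster judged that the oxygens of the 1,3-dioxolan-2-yl group would stand one carbon removed from C1 and would offer no conjugation with the forming double bond. The forecaster concluded that the 3-pyridyl member would have the lower barrier and guessed at the size of the gap. Energies are given in electronic energy at ωB97M-V/def2-TZVP//B3LYP-D3(BJ)/def2-SVP in the gas phase, unless something else is named, and a barrier is counted from the minimum at the reactant end of the path. On the order of the two members, the blind forecast that the 3-pyridyl member would have the lower barrier holds: the barrier in electronic energy above the minimum at the reactant end of the path at ωB97M-V/def2-TZVP//B3LYP-D3(BJ)/def2-SVP in the gas phase for the 1,3-dioxolan-2-yl member, 30.9 kcal/mol, is higher than that for the 3-pyridyl member, 28.4 kcal/mol. The blind forecast of 3.0 kcal/mol for the gap by which the 3-pyridyl member would lie below the other, both barriers taken in electronic energy above the minimum at the reactant end of the path at ωB97M-V/def2-TZVP//B3LYP-D3(BJ)/def2-SVP in the gas phase, came out 0.5 kcal/mol too large, which counts as a hit.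

B: So what does the group on C1 do to the barrier?

A: The barrier in electronic energy above the minimum at the reactant end of the path at ωB97M-V/def2-TZVP//B3LYP-D3(BJ)/def2-SVP in the gas phase of the 3-pyridyl member lies 2.5 kcal/mol below that of the 1,3-dioxolan-2-yl member.

B: Now the transition states. How far has C9-C1 come in each member?

A: Bond orders are Wiberg bond orders in the IAO basis and charges are IAO charges, at B3LYP-D3(BJ)/def2-SVP. C9-C1 stands at 66% of its change in bond order at the transition state of the 1,3-dioxolan-2-yl member, while C9-C1 stands at 61% of its change in bond order at the transition state of the 3-pyridyl member. On the path as a whole, the transition state is late in both members.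

B: And the charges at the two ends of that bond?

A: At the carbon bearing the varied group, the charge on C1 at the transition state of the 1,3-dioxolan-2-yl member, -0.28 e, is more negative than that at the transition state of the 3-pyridyl member, -0.24 e. At the carbonyl end, the charge on C9 at the transition state of the 1,3-dioxolan-2-yl member, 0.43 e, and that at the transition state of the 3-pyridyl member, 0.42 e, are about the same.

B: Where does the step end?

A: The reaction energy in electronic energy between the minima at the two ends of the path at ωB97M-V/def2-TZVP//B3LYP-D3(BJ)/def2-SVP in the gas phase for the 3-pyridyl member, 2.1 kcal/mol, is lower than that for the 1,3-dioxolan-2-yl member, 4.6 kcal/mol.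

B: And what do the barriers look like with the method used for the geometries?

A: The dioxolanyl case comes to a barrier of 28.2 kcal/mol in electronic energy above the minimum at the reactant end of the path at B3LYP-D3(BJ)/def2-SVP in the gas phase for the 1,3-dioxolan-2-yl member. Beside it stands a barrier of 24.5 kcal/mol in electronic energy above the minimum at the reactant end of the path at B3LYP-D3(BJ)/def2-SVP in the gas phase for the 3-pyridyl member.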